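How far along its path does the saddle point of this step lie, and where does that stand among the steps of its class?

We begin at the reactant end of the path, before any bond has started to change, with the step as drawn: `c1ccc(O[CH2:2][C:1][Cl:6])cc1>>c1ccc(O/[CH:2]=[CH:1]\[Cl:6])cc1`.

As drawn, from left to right, this step is a 1,2-shift of hydrogen in a singlet carbene.

In the reactant, `[Cl:6][C:1][CH2:2]Oc1ccccc1`, C1 is the carbene carbon. Its two neighbours are Cl6 and C2, and it carries no hydrogen. C2 is a saturated carbon with four neighbours: C1, H2, a second hydrogen and the oxygen of a phenoxy group. That oxygen links C2 to a benzene ring of six carbons, and no bond of that ring is among the bonds that change. At this end of the path H2 is bonded to C2 and has no bond to C1.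

The reacting atoms are therefore C1, C2 and H2. The chlorine stands directly on the carbon that receives the hydrogen, and the phenoxy oxygen stands directly on the carbon that gives it up. The hydrogen moves between two neighbouring atoms, so the chain from the phenoxy oxygen through C2 and C1 to Cl6 stays intact on both sides of the arrow.

Now the bonds, one by one. H2-C1 forms. H2-C2 breaks. C2-C1 rises to a double bond. Cl6-C1 is drawn as a single bond on both sides of the arrow. The second hydrogen on C2 stays on that carbon, and the oxygen of the phenoxy group stays there too.

The product is `[Cl:6]/[CH:1]=[CH:2]\Oc1ccccc1`, an alkene. C1 now carries Cl6 and the former H2, and C2 carries its remaining hydrogen and the phenoxy group. Each of the two alkene carbons thus ends with three neighbours: C1 has gained one, and C2 has lost one. Each carbon of the new double bond bears one hydrogen and one other substituent, chlorine on C1 and phenoxy on C2.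

Energies are electronic, at B3LYP-D3(BJ)/def2-SVP in the gas phase, counted from the minimum at the reactant end of the path; how far a bond has come means the share made of its change in Wiberg bond order between the path's two ends.

The barrier comes to 6.5 kcal/mol, the reaction energy to -62.0 kcal/mol.

The saddle point in numbers: H2-C1 1.44 Å (bond order 0.35) and H2-C2 1.25 Å (bond order 0.55).

The 74 steps of its class, computed alike, have a median of 48% for how far the two forming and breaking bonds have come at the saddle point, and eight of ten lie between 38% and 52%; here it is 36% on the mean: this step lies under the lower end of that span.

Halved at the median of their reaction energies, -53.6 kcal/mol, these steps show a median of 44% at the saddle points of the more downhill half and of 51% in the other half: in this class the bonds have come less far at the saddle points of the more downhill steps; this step is of the more downhill half.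

Its class beside two others computed alike, in the order of their median reaction energies; each gives that median and the median of how far the bonds have come at the saddle points: this step's class, 74 steps: -53.6 kcal/mol, 48%; a [2+2] cycloaddition of two ketenes to a cyclobutane-1,3-dione, 68 steps: -27.8 kcal/mol, 39%; a 1,3-dipolar cycloaddition of nitrous oxide to an alkene, 75 steps: +0.9 kcal/mol, 42%.

In this step's class the bonds have come within 10 points of the class's median in eight of ten or more of the steps: so much to allow for on a next step of the class; less far the more downhill that next step is. At the more reliable ωB97M-V/def2-TZVP the median reaction energy for the 1,3-dipolar cycloaddition of nitrous oxide to an alkene would be about -5 kcal/mol in place of +0.9 kcal/mol, so over half of the steps counted for it are downhill, not uphill.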